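`COc1ccccc1[C:2]1=[C:4](Cl)[C:5](=[O:1])[C:8](=[O:6])[O:3]1`

A: The five-membered ring carries an ortho-methoxyphenyl group on C2 and a chlorine on C4, and carbonyl groups stand on the adjacent ring atoms C5 and C8: `COc1ccccc1[C:2]1=[C:4](Cl)[C:5](=[O:1])[C:8](=[O:6])[O:3]1>>COc1ccccc1[C:2]([C:4](Cl)=[C:5]=[O:1])=[O:3].[C-:8]#[O+:6]`.
B: What is bonded to what in that ring?
A: C2 is double-bonded to C4 and single-bonded to the ring oxygen O3. O3 is bonded to C8, C8 to C5, and C5 to C4, which completes the ring.
B: Which atoms leave?
A: C8 and O6 leave as carbon monoxide. Two bonds break: O3-C8 and C8-C5.
B: What becomes of the fragment that stays?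
A: It is an open chain. O3 now stands on C2 alone, and O3-C2 rises to a double bond, which gives an aryl ketone. C5 keeps O1 and stays attached to C4. C5-C4 rises to a double bond, and C4-C2 drops to a single bond. The product `COc1ccccc1[C:2](=[O:3])[C:4](Cl)=[C:5]=[O:1]` is a ketene with the chlorine on C4.
B: Does the ortho-methoxyphenyl group change?
A: It is drawn the same on both sides of the arrow, still attached to C2.
B: And the small fragment?
A: In `[C-:8]#[O+:6]`, C8-O6 rises to a triple bond.
B: So the ring opens and the small fragment leaves in the same step, across one saddle point. How high is that saddle point?
A: No structure was relaxed in a solvent: each number there rests on single points at the gas-phase geometries and is set against the gas phase; energies are electronic, at B3LYP-D3(BJ)/def2-SVP, the barrier counted from the minimum at the reactant end of the path; 0.5 kcal/mol or less counts as about the same. The calculation gives a barrier of 33.4 kcal/mol in the gas phase.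
B: Both breaking bonds meet at C8.
A: In the conductor-like model acetonitrile raises the barrier by 3.2 kcal/mol and toluene raises it by 1.7 kcal/mol.
B: O6 stays bonded to C8 on both sides of the arrow.
A: In SMD acetonitrile raises the barrier by 4.5 kcal/mol and toluene raises it by 2.9 kcal/mol.
B: For acetonitrile SMD leaves the barrier 1.3 kcal/mol above the conductor-like model's, the larger of the two gaps between the models.
A: By charge is meant the IAO charge. The labelled atoms are the ring atoms C2, C4, C5, C8 and O3 and the carbonyl oxygens O1 and O6; O3-C8 and C8-C5 break, O3-C2 rises to a double bond, C5-C4 rises to a double bond, C8-O6 rises to a triple bond, C4-C2 drops to a single bond, and C5-O1 is drawn double on both sides.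
B: At the transition state the labelled atoms bear about as much charge, signs aside, as at the reactant end of the path.
A: Take 100 steps computed alike whose labelled atoms bear about as much charge, signs aside, at the transition state: acetonitrile in the conductor-like model lowers the barrier in 46 of them, leaves it about the same in 36 and raises it in 18; this step is among the 18 with the higher barrier; in SMD acetonitrile raises this step's barrier.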